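In `C[C:8]1=[C:5](Cl)[C@@H:7]2CC[C@H:3]1[C:4]2=[O:1]>>C[C:8]1=[CH:3]CC[CH:7]=[C:5]1Cl.[C-:4]#[O+:1]`, the carbonyl carbon C4 carries O1 and stands between C3 and C7, its only neighbours besides O1. As drawn, from left to right, this step is a cheletropic loss of carbon monoxide from a cyclic ketone to a diene. The reactant is a bicyclic ketone: C4 forms a bridge of a single atom across a six-membered carbocycle. C3 and C7 each carry one hydrogen. C3 is bonded to C8, which bears a methyl group, and C7 is bonded to C5, which bears the chlorine atom. C5 and C8 share the double bond of the reactant, and two methylene groups link C3 to C7 on the opposite side of the six-membered ring. C7-C4 breaks and C3-C4 breaks, which releases C4 and O1 as carbon monoxide, drawn with a triple bond, a negative formal charge on C4 and a positive one on O1. In the diene, C7-C5 rises to a double bond, C8-C3 rises to a double bond, and C5-C8 drops to a single bond. As its zero a barrier has the reactant at its lowest located minimum; every barrier here is an electronic energy at B3LYP-D3(BJ)/def2-SVP; no structure was relaxed in a solvent model: each such model acts on the gas-phase geometries as they are. From the gas phase to a conductor-like polarizable continuum model of toluene this step's barrier goes from 35.3 kcal/mol to 36.2 kcal/mol: a change of +0.9 kcal/mol. In the class as counted, 453 steps, a median shift of +1.1 kcal/mol is found, and a span of +0.6 kcal/mol to +1.4 kcal/mol for eight of ten; this step is one of the counted; it lies within that span. For a further step that belongs to this class, the barrier in the gas phase plus 1.1 kcal/mol serves as the estimate of the one in the conductor-like model of toluene, in most cases within 0.5 kcal/mol, the farthest that the span runs from its median; the margin takes up the spread of the shift: how near a continuum model comes to a real solvent is another matter. For the step at hand, 35.3 kcal/mol plus 1.1 kcal/mol gives 36.4 kcal/mol; computed in the conductor-like model of toluene, the barrier is 36.2 kcal/mol, a distance of 0.2 kcal/mol, inside the margin; had nothing been added, 0.9 kcal/mol would lie between the two.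

How often such an estimate holds was counted on some computed cases of the class; for further cases it may hold less often.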